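Methoxy member: `CO[C@:4]12[CH:2]=[CH:11][C@H:6]([O:9][C:5]1=O)[CH:10]=[C:8]2OC>>CO[c:4]1[cH:2][cH:11][cH:6][cH:10][c:8]1OC.O=[C:5]=[O:9]`

Trifluoromethyl member: `CO[C@:4]12[CH:2]=[CH:11][C@H:6]([O:9][C:5]1=O)[CH:10]=[C:8]2C(F)(F)F>>CO[c:4]1[cH:2][cH:11][cH:6][cH:10][c:8]1C(F)(F)F.O=[C:5]=[O:9]`

Read from left to right, both reactions drawn here are of one class: each is a retro-Diels-Alder loss of carbon dioxide from the bicyclic adduct of a 2-pyrone and an alkyne.

The one thing that differs between the two drawings is the group on C8: a methoxy group in the methoxy member, a trifluoromethyl group in the trifluoromethyl member. Every other atom is shared. Each starting molecule is a bridged bicycle. A six-membered carbon ring carries two carbon-carbon double bonds, and a lactone bridge spans two opposite ring carbons. Reading round the ring gives C4, C2, C11, C6, C10, C8 and back to C4, with the double bonds at C2-C11 and C8-C10. The bridgeheads are C4 and C6. The bridge runs from C4 through the carbonyl carbon C5 and the oxygen O9 to C6. In both members C4 also carries a methoxy group, and C6 carries a hydrogen. In both reactions two bonds break, C4-C5 and C6-O9, and no new bond forms. C8 belongs to neither of these bonds. It is bonded directly to C4, which puts the varied group on an atom next to one that loses a bond. The bridge leaves as carbon dioxide, made up of C5, O9 and the carbonyl oxygen. The carbon ring ends as a benzene ring. In the methoxy member, its neighbouring carbons C4 and C8 each bear a methoxy group; in the trifluoromethyl member, C4 bears a methoxy group and C8 a trifluoromethyl group.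

Both members' barriers are counted from the reactant at its lowest located minimum; every barrier below is an electronic energy in the gas phase; no lower barrier is named where the two lie within 1.0 kcal/mol; the geometries come from B3LYP-D3(BJ)/def2-SVP for both levels. At B3LYP-D3(BJ)/def2-SVP, the methoxy member has a barrier of 12.4 kcal/mol and the trifluoromethyl member one of 12.8 kcal/mol: the two lie 0.4 kcal/mol apart, too close to call. For the methoxy member the barrier at ωB97M-V/def2-TZVP is 16.6 kcal/mol, for the trifluoromethyl member it is 17.9 kcal/mol; between the two lies a gap of 1.3 kcal/mol, the methoxy member being the lower. Between B3LYP-D3(BJ)/def2-SVP and ωB97M-V/def2-TZVP the two barriers move by +4.2 kcal/mol (the methoxy member) and +5.1 kcal/mol (the trifluoromethyl member); taken as the trifluoromethyl member's barrier less the methoxy member's, the gap is +0.4 kcal/mol at B3LYP-D3(BJ)/def2-SVP and +1.3 kcal/mol at ωB97M-V/def2-TZVP, a move of 0.9 kcal/mol. For the 329 pairs counted in this class, which 247 reactions make up, the median size of a barrier's move is 4.9 kcal/mol, that of a gap's move 0.2 kcal/mol; 0.4 kcal/mol or less is the move of eight gaps in ten; 129 of the pairs have a gap that is called at B3LYP-D3(BJ)/def2-SVP: at ωB97M-V/def2-TZVP the order is kept in 118 of these, turned round in none and too close to call in 11; this pair is among those counted. Should a further pair of this class come up, the gap at ωB97M-V/def2-TZVP is usually found within 0.4 kcal/mol of the gap at B3LYP-D3(BJ)/def2-SVP; a barrier by itself moves by 4.9 kcal/mol in the median, at least twice as far as a gap (0.2 kcal/mol); what is counted is what the change of level does to a pair's gap, not the error of either level. Here the gap moves by 0.9 kcal/mol, which is beyond the allowance of 0.4 kcal/mol; and an order that cannot be called at B3LYP-D3(BJ)/def2-SVP is called at ωB97M-V/def2-TZVP: the lower barrier is the methoxy member's.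

How often such an estimate holds was counted on some computed cases of the class; for further cases it may hold less often.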